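Exam task: follow the step `O=C1CC[N+:1](=[CH2:8])[N-:3]1.CO[C:7]#[CH:5]>>CO[C:7]1=[CH:5][N:3]2C(=O)CC[N:1]2[CH2:8]1` from the reactant end to the product end, and state how high its barrier is and where its transition state lies.

Two bonds have to be made, C8-C7 and N3-C5, and as drawn none is broken outright. C8-N1 drops to a single bond. C7-C5 is a triple bond in `C#COC` and a double bond in `COC1=CN2C(=O)CCN2C1`.

The first reactant, `C=[N+]1CCC(=O)[N-]1`, has a five-membered ring that holds both nitrogens and a carbonyl group. In `O=C1CC[N+:1](=[CH2:8])[N-:3]1`, C8 is a methylene end joined by a double bond to N1, which bears the positive charge. N1 is also bonded to N3, which bears the negative charge and is bonded to the carbonyl carbon. In `CO[C:7]#[CH:5]`, C7 carries the methoxy group and C5 carries the hydrogen. The drawing pairs C8 with C7 and N3 with C5, so a new ring closes that holds these four atoms and N1. The drawn product holds two five-membered rings that share the nitrogen-nitrogen bond.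

As drawn, from left to right, this step is a 1,3-dipolar cycloaddition of an azomethine imine to an alkyne.

With the structures in place, the path can be followed. Here the level is B3LYP-D3(BJ)/def2-SVP in the gas phase, energies are told in electronic energy and a barrier is measured from the complex of the two partners, save where something else is named. The charges are IAO charges and the bond orders are of Wiberg's kind, in the IAO basis.

Along the path, the atom pairs to look at are C8 with C7 and N3 with C5; once 2% of the stretch of the path in which the bonds change lies behind, the electronic energy at B3LYP-D3(BJ)/def2-SVP in the gas phase has come to 6.6 kcal/mol above the complex of the two partners; C8-C7 measures 2.64 Å (bond order 0.06), N3-C5 measures 2.62 Å (0.05).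

Where does the transition state lie? 32% of the stretch of the path in which the bonds change lies before the transition state.

How high is it? For that saddle point the calculation gives a barrier that comes to 12.6 kcal/mol above the complex of the two partners, in electronic energy at B3LYP-D3(BJ)/def2-SVP in the gas phase. Beside it stands a barrier that comes to 15.6 kcal/mol above the complex of the two partners, in electronic energy at ωB97M-V/def2-TZVP//B3LYP-D3(BJ)/def2-SVP in the gas phase.

How far have the two forming bonds come at the transition state? Early or late is judged here by the bond orders: on average the two forming bonds have come 27% of their way at the transition state (early under 40%, late over 60%), which makes it early; the place on the way, in per cent of the stretch, is a second measure. Along the path the bonds change in one stage.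

Back to C8-C7 and N3-C5: once 100% of the stretch of the path in which the bonds change lies behind, the electronic energy at B3LYP-D3(BJ)/def2-SVP in the gas phase has come to 40.9 kcal/mol below the complex of the two partners; C8-C7 measures 1.52 Å (bond order 0.97), N3-C5 measures 1.52 Å (0.97).

The path goes on beyond the point at 100% of that stretch: the energy there is still 20.2 kcal/mol above the minimum at the product end of the path. The calculation gives a reaction energy of -61.1 kcal/mol between the minima at the two ends of the path, in electronic energy at B3LYP-D3(BJ)/def2-SVP in the gas phase.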